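`CO[C:5]([O:8][C@@H:9](C1CC1)[CH:2]=[CH2:7])=[CH2:6]`

What happens to the barrier of this rearrangement when the propyl group on C9 is swapped for a cyclopropyl ring?

Let us begin with what the drawings tell you. The cyclopropyl member is `[CH2:7]=[CH:2][C@@H:9]([O:8][C:5](=[CH2:6])OC)C1CC1` and the propyl member is `[CH2:7]=[CH:2][C@H:9](CCC)[O:8][C:5](=[CH2:6])OC`. In each, C9 carries a hydrogen, the varied group, the oxygen O8 and the alkene carbon C2, and C2 is double-bonded to the methylene end C7. On the other side of O8 stands C5, which bears a methoxy group and a double bond to the methylene end C6. Read across the reaction arrow: C6-C7 forms and O8-C9 breaks. C5-O8 and C9-C2 each rise to a double bond, while C6-C5 and C2-C7 each drop to a single bond. The reacting atoms make a ring of six atoms at the transition state, a boat in both members. The group you are changing sits directly on C9, one of those reacting atoms.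

What would one expect from the structures alone? The forecaster reasoned that the carbon-oxygen bond would break ahead of the forming carbon-carbon bond. It expected C9 to take on some positive charge and to turn planar. It argued that a cyclopropyl ring could feed electron density into that centre through its bent bonds. The forecaster thought that a propyl chain would offer weaker help. The forecaster concluded that the cyclopropyl member would have the lower barrier. It also guessed how wide the gap between the two barriers would be.

For the energies, energies are given in electronic energy at ωB97M-V/def2-TZVP//B3LYP-D3(BJ)/def2-SVP in the gas phase, unless something else is named, and a barrier is counted from the reactant at its lowest located minimum. The blind forecast that the cyclopropyl member would have the lower barrier holds: the barrier in electronic energy above the reactant at its lowest located minimum at ωB97M-V/def2-TZVP//B3LYP-D3(BJ)/def2-SVP in the gas phase for the propyl member, 26.7 kcal/mol, is higher than that for the cyclopropyl member, 24.9 kcal/mol. Now the size of the gap. The blind forecast of 2.0 kcal/mol for the gap by which the cyclopropyl member would lie below the other, both barriers taken in electronic energy above the reactant at its lowest located minimum at ωB97M-V/def2-TZVP//B3LYP-D3(BJ)/def2-SVP in the gas phase, came out 0.2 kcal/mol too large, which counts as a hit. Put as one difference between the two members, the barrier in electronic energy above the reactant at its lowest located minimum at ωB97M-V/def2-TZVP//B3LYP-D3(BJ)/def2-SVP in the gas phase of the propyl member lies 1.8 kcal/mol above that of the cyclopropyl member.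

Let us now look inside each transition state, and here a definition helps: by bond order is meant the Wiberg bond order in the IAO basis, at B3LYP-D3(BJ)/def2-SVP. The varied group stands on C9. The next bond to ask about is O8-C9. Set against the forming bond, at the transition state of the cyclopropyl member, O8-C9 is further along than C6-C7, and at the transition state of the propyl member, O8-C9 is further along than C6-C7. Comparing the two members bond by bond, the two members are about the same in the mean share of their change in bond order that the two forming and breaking bonds have made, the share of its change in bond order that C6-C7 has made and the share of its change in bond order that O8-C9 has made, all at the transition state. Along the reaction path, the transition state is early in both members.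

How evenly do the bonds change? The synchronicity at the transition state of the propyl member, 0.59, is larger than that at the transition state of the cyclopropyl member, 0.53.

Now to where the step ends. The cyclopropyl member ends as `COC(=O)CC/C=C/C1CC1` and the propyl member as `CCC/C=C/CCC(=O)OC`. The reaction energy in electronic energy between the separate, relaxed molecules of the two sides at ωB97M-V/def2-TZVP//B3LYP-D3(BJ)/def2-SVP in the gas phase for the propyl member, -35.1 kcal/mol, is higher than that for the cyclopropyl member, -36.8 kcal/mol.

One more pair of barriers remains for you to set beside the first pair. The barrier in electronic energy above the reactant at its lowest located minimum at B3LYP-D3(BJ)/def2-SVP in the gas phase for the cyclopropyl member, 19.6 kcal/mol, is lower than that for the propyl member, 21.1 kcal/mol.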